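Look at the two structures with me. The forecaster thought at once of a cyano group that would wander across a five-membered ring. Here is the reaction with its labels: `C[C-:8]1C[C@:3](C)([C:1]#N)[N:9]=[O+:7]1>>C[C:8]1([C:1]#N)C[C:3](C)=[N:9][O:7]1`.

What can you read off the drawing yourself? The reactant `C[C-:8]1C[C@:3](C)([C:1]#N)[N:9]=[O+:7]1` carries a formal negative charge on C8 and a formal positive charge on O7. C3 bears a methyl group and the cyano group, whose carbon is C1. The product `C[C:3]1=[N:9][O:7][C:8](C)([C:1]#N)C1` carries no formal charge, and now C8 bears the cyano group beside its own methyl group. Two bonds are redrawn around C1: C8-C1 forms and C3-C1 breaks. The reacting atoms close a ring of four atoms at the transition state.

How did the forecaster get from there to a barrier? The forecaster reasoned that the negatively charged carbon would act as a strong nucleophile inside the ring. It thought that the cyano carbon could accept this attack while its old bond stretched. The forecaster assumed that the two carbons would already lie close across the small ring, so that the bridged arrangement should cost little distortion. The forecaster judged the neutral product to be much more stable than the charge-separated reactant, and it expected a strongly energy-releasing step. The forecaster concluded that the barrier should be low and that the transition state should look like the reactant. It expected the breaking bond to be only moderately stretched and the forming bond to be still long.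

Now to the calculated saddle point, geometry first. The calculation gives a C3-C1 distance of 1.49 Å at the reactant end of the path, and the same bond appears again with a C3-C1 distance of 1.84 Å at the transition state. The new contact shows a C8-C1 distance of 2.17 Å, on its way to a C8-C1 distance of 1.48 Å at the product end of the path. The calculation finds that along the path the bonds change in one stage, and the saddle point has a single imaginary frequency of 501i cm-1.

How far have the bonds changed there? A convention is needed for that: bond orders are Wiberg bond orders in the IAO basis and charges are IAO charges, at B3LYP-D3(BJ)/def2-SVP. The calculation gives C8-C1 with a bond order of 0.33 at the transition state and C3-C1 with a bond order of 0.57. Counted as progress, on average the two forming and breaking bonds stand at 37% of their change in bond order. The two ring bonds next to the migration are C8-O7 with a bond order of 1.25 and C3-N9 with a bond order of 1.32. What happens to the charge on the migrating carbon? The calculation puts a charge of 0.10 e on C1 at the reactant end of the path and then a charge of -0.06 e on C1 at the transition state.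

Now you need energies, and again a convention: barriers are counted from the minimum at the reactant end of the path; unless something else is named they are given in electronic energy, in the gas phase, at ωB97M-V/def2-TZVP//B3LYP-D3(BJ)/def2-SVP. The calculation gives a reaction energy of -47.3 kcal/mol in electronic energy between the minima at the two ends of the path at ωB97M-V/def2-TZVP//B3LYP-D3(BJ)/def2-SVP in the gas phase. How high is the climb? According to the calculation, the same saddle point gives a barrier in electronic energy above the minimum at the reactant end of the path in the gas phase of 19.1 kcal/mol at B3LYP-D3(BJ)/def2-SVP, 17.8 kcal/mol at M06-2X/def2-TZVP and 16.4 kcal/mol at ωB97M-V/def2-TZVP.

That leaves the verdicts, item by item. On the forming bond: the blind forecast of 2.15 Å for C8-C1 at the transition state came out 0.02 Å too short, which counts as a hit. On the breaking bond: the forecast of 1.90 Å for C3-C1 came out 0.06 Å too long, which counts as a hit. On the place of the saddle point along the path: the blind forecast that the transition state would be early holds: the transition state is early. On the barrier: the blind forecast of 12.0 kcal/mol for the barrier in electronic energy above the minimum at the reactant end of the path at ωB97M-V/def2-TZVP//B3LYP-D3(BJ)/def2-SVP in the gas phase came out 4.4 kcal/mol too low.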